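What the forecaster could see was the drawn reaction, `C[C:4]1(C)[CH2:2][C:1](=O)[CH2:8]1>>C[C:4](C)=[CH2:2].O=[C:1]=[CH2:8]`, the list of bonds that change, and the method and medium in which the answer was wanted. What it could not see was any number from the calculation. The reactant `C[C:4]1(C)[CH2:2][C:1](=O)[CH2:8]1` is a four-membered ring that carries a carbonyl group at C1 and two methyl groups at C4. The two methylene carbons, C2 and C8, join these positions on either side. In the step the bond C4-C8 breaks and the bond C2-C1 breaks. The fragments that remain are the alkene `[CH2:2]=[C:4](C)C` and the ketene `[CH2:8]=[C:1]=O`. In the drawn products C4-C2 rises to a double bond, and C8-C1 rises to a double bond as well.

The forecaster reasoned that cleaving two ring bonds in one motion would be costly. It reasoned that the ketene would be a high-energy fragment, so the products should lie above the reactant. The opening of the small ring was expected to repay only part of that cost, and the guessed barrier was the one the forecaster thought typical of ring fragmentations of this kind. On the geometry, the forecaster argued that the substituents would decide which bond stretches further. Lengthening C4-C8 would place developing radical or cationic character on a carbon bearing two methyl groups, which the forecaster thought would stabilise it. The forecaster reasoned that C2-C1 would resist cleavage until C8-C1 had begun to contract. It therefore expected C4-C8 to be clearly the more stretched of the two at the saddle point. Weighing one strongly stretched bond against one that should still be largely intact, the forecaster judged that the transition state would be central.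

The geometry comes before the energy. The optimised reactant has C4-C8 at 1.57 Å at the reactant end of the path and C2-C1 at 1.53 Å. The saddle point, in which the reacting atoms form a ring of four atoms, carries a single imaginary frequency of 241i cm-1. There the calculation places C4-C8 at 2.64 Å at the transition state. For this distance, the forecast of 2.25 Å for C4-C8 is 0.39 Å shorter than the calculated value. The other ring bond appears as C2-C1 at 1.67 Å. The forecast of 1.95 Å for C2-C1 is 0.28 Å longer than the calculated value.

How far each bond has changed is a question of bond orders, and a convention is needed: bond orders are Wiberg bond orders in the IAO basis and charges are IAO charges, at B3LYP-D3(BJ)/def2-SVP. The computed structure shows a bond order of 0.28 for C4-C8 at the transition state and a bond order of 0.71 for C2-C1. Expressed as progress, C4-C8 has covered 71% of the way to its product bond order, and C2-C1 has covered 26% of the way to its product bond order. For the pair, the two breaking bonds have made 49% of their change in bond order on average. As to the place of the saddle point on the path, the blind forecast that the transition state would be central holds: the saddle point is central.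

The energy remains, and its convention is stated once: barriers are counted from the minimum at the reactant end of the path; unless something else is named they are given in electronic energy, in the gas phase, at M06-2X/def2-TZVP//B3LYP-D3(BJ)/def2-SVP. Between reactant and products the calculation finds a reaction energy in electronic energy between the minima at the two ends of the path at M06-2X/def2-TZVP//B3LYP-D3(BJ)/def2-SVP in the gas phase that comes to 19.2 kcal/mol. The climb to the saddle point comes out as a barrier of 47.9 kcal/mol in electronic energy above the minimum at the reactant end of the path at M06-2X/def2-TZVP//B3LYP-D3(BJ)/def2-SVP in the gas phase. Set against this number, the blind forecast of 50.0 kcal/mol for the barrier in electronic energy above the minimum at the reactant end of the path at M06-2X/def2-TZVP//B3LYP-D3(BJ)/def2-SVP in the gas phase lies 2.1 kcal/mol over the calculated value.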